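Start with what sits on the reacting carbons as drawn: `O=[C:5]=[C:4](F)F.CC(C)([N+](=O)[O-])[C:6]#[CH:8]>>CC(C)([N+](=O)[O-])[C:6]1=[CH:8][C:4](F)(F)[C:5]1=O`. As drawn, from left to right, this step is a [2+2] cycloaddition of a ketene with an alkyne to a cyclobutenone. The ketene `O=[C:5]=[C:4](F)F` has two carbons in a row. C5, the central one, is double-bonded to oxygen and to C4 and bears nothing else. C4 bears two fluorine atoms. The alkyne `[CH:8]#[C:6]C(C)(C)[N+](=O)[O-]` has two different ends. C8 is the terminal carbon and bears one hydrogen. C6 is joined to a carbon that has two methyl groups and a nitro group on it, the nitro group bonded through its nitrogen. This carbon stands right next to a reacting atom and carries no hydrogen. Of the two ways the ends of the two molecules can pair up, the drawing takes one. Two bonds form. C4-C8 joins the carbon with the fluorine atoms to the carbon with the hydrogen. C5-C6 joins the ketene's central carbon to the alkyne carbon beside the nitro-bearing centre. C4-C5 drops to a single bond, and C6-C8 drops to a double bond. New in the cyclobutenone `CC(C)([C:6]1=[CH:8][C:4](F)(F)[C:5]1=O)[N+](=O)[O-]` is a four-membered carbon ring, in which C5 is a ketone carbon, C4 a saturated carbon with two fluorine atoms, and C6 and C8 the two ends of the ring's double bond. One level throughout, B3LYP-D3(BJ)/def2-SVP, geometries and harmonic frequencies included; 298.15 K, ideal gases at 1 atm each; in this class two molecules meet at the saddle point; each barrier is taken from the separated molecules. Zero-point energy, thermal enthalpy and entropy all change on the way up; the first two changes, and minus the temperature times the third, make the electronic barrier a free energy of activation. On this step a correction of +12.4 kcal/mol links the electronic barrier, 3.5 kcal/mol, to the barrier in free energy, 15.9 kcal/mol. By itself the entropy term is +12.3 kcal/mol: two molecules that moved freely are one unit at the saddle point, and that motion is now vibration. Four in five of 102 counted steps of the class show a correction from +10.4 kcal/mol to +14.0 kcal/mol, median +12.4 kcal/mol; this step's correction lies inside that range. The electronic barrier of a further step, raised by 12.4 kcal/mol, estimates the barrier in free energy; the margin, 2.0 kcal/mol, was enough for at least four in five counted steps. Here: 15.9 kcal/mol by the sum, 15.9 kcal/mol by the calculation: 0.0 kcal/mol apart, inside the margin.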